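Question: in the step `CC(C)(C)[N+:4](=[CH2:2])[O-:5].N#CC[C:1]#[CH:8]>>CC(C)(C)[N:4]1[CH2:2][CH:8]=[C:1](CC#N)[O:5]1`, which bonds have to be made and broken, and what does each side consist of?

The step drawn here, read from left to right, is a 1,3-dipolar cycloaddition of a nitrone to an alkyne.

C2-C8 and O5-C1 are the two bonds to be made, and neither exists on the reactant side. No pair of bonded atoms comes apart; C2-N4 drops to a single bond, and C8-C1 drops from the triple bond of the alkyne to a double bond. The nitrone on the left, `[CH2:2]=[N+:4]([O-:5])C(C)(C)C`, has its methylene carbon C2 double-bonded to N4, which bears a formal positive charge; O5, singly bonded to N4, bears a formal negative charge. N4 also carries a carbon with three methyl groups. The alkyne, `[CH:8]#[C:1]CC#N`, has one hydrogen on its end carbon C8, while C1 carries a methylene group that ends in the cyano group. On the right stands one neutral molecule, `CC(C)(C)[N:4]1[CH2:2][CH:8]=[C:1](CC#N)[O:5]1`, a five-membered ring running N4, C2, C8, C1, O5 and back to N4. C1, the ring carbon bonded to O5, holds the side chain; C8, the ring carbon bonded to C2, holds the hydrogen.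

One set of geometries, optimised at B3LYP-D3(BJ)/def2-SVP, serves both levels; a reaction energy is the difference between the separate, relaxed molecules of the two sides; electronic energies in the gas phase are used throughout. This step's reaction energy reads -51.6 kcal/mol at M06-2X/def2-TZVP and -54.0 kcal/mol at ωB97M-V/def2-TZVP, a shift of -2.4 kcal/mol. For this class (416 counted steps), the median shift is -2.8 kcal/mol and eight of ten fall between -3.7 kcal/mol and -1.9 kcal/mol; this step, one of those counted, lies inside that span. For a further step in this class, take 2.8 kcal/mol off the value at M06-2X/def2-TZVP, and the result estimates that step's reaction energy at ωB97M-V/def2-TZVP, with a margin of 0.9 kcal/mol, that span's farthest reach from its median; what the margin covers is the shift's spread among the counted steps, not the error of either level. For this step the rule yields -51.6 kcal/mol less 2.8 kcal/mol, that is -54.4 kcal/mol, where ωB97M-V/def2-TZVP gives -54.0 kcal/mol; the difference, 0.4 kcal/mol, is inside the margin.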